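The forecaster could see the two structures and the bonds that change. It could also see the level and the medium. It could see no number from the calculation. I start where it started, with the drawing.

The reaction as drawn is `Cl[C:1]#[N+:7][N-:3]c1ccccc1.CN(C)C(=O)[C:9]#[CH:8]>>CN(C)C(=O)[c:9]1[c:1](Cl)[n:7][n:3](-c2ccccc2)[cH:8]1`.

As drawn, from left to right, this step is a 1,3-dipolar cycloaddition of a nitrile imine to an alkyne.

Partner A is `Cl[C:1]#[N+:7][N-:3]c1ccccc1`, which bears C1, N3 and N7, and partner B is `[CH:8]#[C:9]C(=O)N(C)C`, which bears C8 and C9.

I read the atoms one by one. In partner A, C1 carries chlorine. C1 is joined to N7, and N7 is joined to N3. N3 carries a phenyl ring. In partner B, C8 is the terminal alkyne carbon and C9 carries the dimethylamide group. Two bonds form: C1-C9 and N3-C8. That closes a five-membered ring. The chlorine-bearing carbon ends up bonded to the amide-bearing carbon. The phenyl-bearing nitrogen ends up bonded to the terminal carbon. I commit to that reading.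

How high should the barrier be? The forecaster argued that bringing two molecules into a tight cycle would cost a good deal of entropy. The forecaster judged that the carbon end of the dipole would normally prefer the terminal carbon C8. It concluded that the path as drawn would be the less matched one and that the barrier should be somewhat raised.

How should the forming bonds compare? The forecaster expected C1-C9 to be noticeably shorter than N3-C8 at the transition state. It reasoned that the dipole carbon should carry the bulk of the frontier orbital density.

Where should the transition state lie? The forecaster concluded that it should be early because the reaction should be strongly exergonic. Both forming bonds would still be long there.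

Now I open the calculation. Unless the sentence names something else, read every energy as free energy (harmonic, 1 atm) at ωB97M-V/def2-TZVP on geometries from B3LYP-D3(BJ)/def2-SVP in the gas phase and every barrier as measured from the separated molecules. By bond order is meant the Wiberg bond order in the IAO basis, by charge the IAO charge, at B3LYP-D3(BJ)/def2-SVP.

How high is the climb? The calculation gives a barrier that comes to 15.0 kcal/mol above the separated molecules, in free energy (harmonic, 1 atm) at ωB97M-V/def2-TZVP//B3LYP-D3(BJ)/def2-SVP in the gas phase. The blind forecast of 24.0 kcal/mol for the barrier in free energy (harmonic, 1 atm) above the separated molecules at ωB97M-V/def2-TZVP//B3LYP-D3(BJ)/def2-SVP in the gas phase proved 9.0 kcal/mol too high.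

I note the shape of the path next. The path runs in one stage. For the step as a whole I take a reaction energy that comes to -99.0 kcal/mol between the separate, relaxed molecules of the two sides, in free energy (harmonic, 1 atm) at ωB97M-V/def2-TZVP//B3LYP-D3(BJ)/def2-SVP in the gas phase.

Next come the orbital energies of the separate molecules. Partner A has the HOMO of partner A at -6.1 eV at B3LYP-D3(BJ)/def2-SVP and the LUMO of partner A at -2.4 eV at B3LYP-D3(BJ)/def2-SVP. Partner B has the HOMO of partner B at -6.8 eV at B3LYP-D3(BJ)/def2-SVP and the LUMO of partner B at -0.9 eV at B3LYP-D3(BJ)/def2-SVP. The gap from the HOMO of partner B to the LUMO of partner A at B3LYP-D3(BJ)/def2-SVP, 4.4 eV, is smaller than the gap from the HOMO of partner A to the LUMO of partner B at B3LYP-D3(BJ)/def2-SVP, 5.2 eV.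

Now the geometry. I take the carbon-carbon bond on its own. The optimised transition state has C1-C9 at 2.38 Å at the transition state. The forecast of 2.20 Å for C1-C9 proved 0.18 Å too short.

I move to the nitrogen-carbon bond. The same structure has N3-C8 at 2.44 Å. The forecast of 2.40 Å for N3-C8 proved 0.04 Å too short, which counts as a hit.

For comparison, the product end of the path has C1-C9 at 1.43 Å at the product end of the path and N3-C8 at 1.36 Å.

How far have the bonds come? The transition state has C1-C9 with a bond order of 0.18 at the transition state and N3-C8 with a bond order of 0.17. For the bonds already present, it has N7-N3 with a bond order of 1.43, C1-N7 with a bond order of 2.01 and C9-C8 with a bond order of 2.63. C1-C9 stands at 14% of its change in bond order, and N3-C8 stands at 13% of its change in bond order. At the transition state, C1-C9 and N3-C8 are about equally far along, with a synchronicity of 0.97 at the transition state. The two forming bonds have made 14% of their change in bond order on average at the transition state. The blind forecast that the transition state would be early holds: the transition state is early.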